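What is the barrier of this step, and how can one saddle point carry several numbers?

Take the bonds in `COC(OC)[N:1]([CH:2]=[O:3])[Si:8](C)(C)C>>COC(OC)/[N:1]=[CH:2]/[O:3][Si:8](C)(C)C`: Si8-O3 forms and Si8-N1 breaks. N1-C2 rises to a double bond, and C2-O3 drops to a single bond. The step drawn here, read from left to right, is a 1,3-shift of a silyl group from nitrogen to oxygen. The silicon atom keeps its three methyl groups, and N1 keeps the carbon that bears the two methoxy groups.

Your question comes apart into several smaller ones. How high is the saddle point between the two minima in bare electronic energy? Where does it stand once vibrational terms enter? What becomes of it on the same geometries at other levels? And what does a solvent continuum do to it?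

We need a convention before any number. Unless something else is named, an energy here is an electronic energy at ωB97M-V/def2-TZVP on geometries from B3LYP-D3(BJ)/def2-SVP in the gas phase, and a barrier is counted from the reactant at its lowest located minimum. On that footing, the calculation gives a 19.3 kcal/mol barrier in electronic energy above the reactant at its lowest located minimum at ωB97M-V/def2-TZVP//B3LYP-D3(BJ)/def2-SVP in the gas phase. This is the starting number, and each one below belongs to the same saddle point.

Now walk through the kinds of energy, one term at a time. Zero-point energy is the vibrational energy that a molecule retains even in its lowest vibrational state. With that term included, the step shows a 19.1 kcal/mol barrier in electronic energy with zero-point energy above the reactant at its lowest located minimum at ωB97M-V/def2-TZVP//B3LYP-D3(BJ)/def2-SVP in the gas phase. Enthalpy comes next, with an 18.6 kcal/mol barrier in enthalpy above the reactant at its lowest located minimum at ωB97M-V/def2-TZVP//B3LYP-D3(BJ)/def2-SVP in the gas phase. For free energy, the step has a 19.4 kcal/mol barrier in free energy (harmonic, 1 atm) above the reactant at its lowest located minimum at ωB97M-V/def2-TZVP//B3LYP-D3(BJ)/def2-SVP in the gas phase. The treatment of the low modes brings a 19.4 kcal/mol barrier in free energy (low modes after Grimme, 1 atm) above the reactant at its lowest located minimum at ωB97M-V/def2-TZVP//B3LYP-D3(BJ)/def2-SVP in the gas phase. The other standard state brings a 19.4 kcal/mol barrier in free energy (harmonic, 1 M) above the reactant at its lowest located minimum at ωB97M-V/def2-TZVP//B3LYP-D3(BJ)/def2-SVP in the gas phase and a 19.4 kcal/mol barrier in free energy (low modes after Grimme, 1 M) above the reactant at its lowest located minimum at ωB97M-V/def2-TZVP//B3LYP-D3(BJ)/def2-SVP in the gas phase.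

The same ladder can be climbed at the level of the geometries as well. There, going from electronic energy to electronic energy with zero-point energy at B3LYP-D3(BJ)/def2-SVP in the gas phase moves the barrier, counted from the reactant at its lowest located minimum, by 0.2 kcal/mol, which counts as about the same. Likewise, going from electronic energy to enthalpy at B3LYP-D3(BJ)/def2-SVP in the gas phase moves the barrier, counted from the reactant at its lowest located minimum, by 0.7 kcal/mol, which counts as about the same. For the free energy, going from electronic energy to free energy (harmonic, 1 M) at B3LYP-D3(BJ)/def2-SVP in the gas phase moves the barrier, counted from the reactant at its lowest located minimum, by 0.1 kcal/mol, which counts as about the same.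

Now hold the geometries still and vary the level. On the geometries optimised at B3LYP-D3(BJ)/def2-SVP, the saddle point's and those of the minima on both sides, the barrier in electronic energy above the reactant at its lowest located minimum in the gas phase comes to 22.8 kcal/mol at B3LYP-D3(BJ)/def2-SVP, 20.0 kcal/mol at B3LYP/6-31G(d), 21.0 kcal/mol at B3LYP-D3(BJ)/6-31G(d), 19.9 kcal/mol at PBE0-D3(BJ)/def2-TZVP and 19.3 kcal/mol at ωB97M-V/def2-TZVP. Each entry can also be set against the level of the geometries. For the smallest basis without the dispersion term, in electronic energy in the gas phase, the change from B3LYP-D3(BJ)/def2-SVP to B3LYP/6-31G(d)//B3LYP-D3(BJ)/def2-SVP lowers the barrier, counted from the reactant at its lowest located minimum, by 2.8 kcal/mol. With that term restored, in electronic energy in the gas phase, the change from B3LYP-D3(BJ)/def2-SVP to B3LYP-D3(BJ)/6-31G(d)//B3LYP-D3(BJ)/def2-SVP lowers the barrier, counted from the reactant at its lowest located minimum, by 1.8 kcal/mol. For the other hybrid functional, in electronic energy in the gas phase, the change from B3LYP-D3(BJ)/def2-SVP to PBE0-D3(BJ)/def2-TZVP//B3LYP-D3(BJ)/def2-SVP lowers the barrier, counted from the reactant at its lowest located minimum, by 2.9 kcal/mol.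

The solvent comes last, and each of the two solvents has two models. Going from the gas phase to a conductor-like polarizable continuum model of acetonitrile at B3LYP-D3(BJ)/def2-SVP, in electronic energy, raises the barrier, counted from the reactant at its lowest located minimum, by 1.8 kcal/mol. Going from the gas phase to the SMD (solvation model based on density) continuum model of acetonitrile at B3LYP-D3(BJ)/def2-SVP, in electronic energy, raises the barrier, counted from the reactant at its lowest located minimum, by 1.1 kcal/mol. Going from the gas phase to a conductor-like polarizable continuum model of toluene at B3LYP-D3(BJ)/def2-SVP, in electronic energy, moves the barrier, counted from the reactant at its lowest located minimum, by 0.9 kcal/mol, which counts as about the same. Going from the gas phase to the SMD (solvation model based on density) continuum model of toluene at B3LYP-D3(BJ)/def2-SVP, in electronic energy, moves the barrier, counted from the reactant at its lowest located minimum, by 0.2 kcal/mol, which counts as about the same.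

Finally, the step leads to `COC(/N=C/O[Si](C)(C)C)OC`. The step has a reaction energy in electronic energy between the minima at the two ends of the path at B3LYP-D3(BJ)/def2-SVP in the gas phase that comes to 3.9 kcal/mol. The path shows a reaction energy in electronic energy between the minima at the two ends of the path at ωB97M-V/def2-TZVP//B3LYP-D3(BJ)/def2-SVP in the gas phase that comes to 1.0 kcal/mol.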